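In `CO[C:1]([CH:3]=[CH2:5])=[CH2:6].C[C:7](c1ccccc1)=[S:4]>>CO[C:1]1=[CH:3][CH2:5][S:4][C@@:7](C)(c2ccccc2)[CH2:6]1`, two bonds have to be made, C6-C7 and C5-S4, and what is given up is one bond of each of three double bonds. The step drawn here, read from left to right, is a hetero-Diels-Alder reaction of a diene with a thiocarbonyl compound.

What does each molecule bring to the reacting atoms? The diene `[CH2:5]=[CH:3][C:1](=[CH2:6])OC` has the carbon chain C6, C1, C3, C5. C6 and C5 are its two methylene ends, C3 carries one hydrogen, and C1 carries a methoxy group. The thiocarbonyl compound `C[C:7](=[S:4])c1ccccc1` has its double bond between C7 and S4. C7 carries a methyl group and a phenyl group, and S4 carries nothing further.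

Which double bonds are these, and where does a new one appear? C7-S4 drops to a single bond. C6-C1 drops to a single bond. C3-C5 drops to a single bond. C1-C3 rises to a double bond.

What is new in the product `CO[C:1]1=[CH:3][CH2:5][S:4][C@@:7](C)(c2ccccc2)[CH2:6]1`? It has a six-membered ring with one sulfur atom, S4. C5 and C6 are now ring methylene groups, S4 is bonded to C5 and C7, and C7 is a quaternary carbon bearing the methyl group, the phenyl group, S4 and C6.

What shape does the calculation give the saddle point? The reacting atoms form a ring of six atoms there, and the saddle point is exo, with phenyl as the reference group.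

Electronic energies in the gas phase, barriers from the separated molecules; both levels on geometries from B3LYP-D3(BJ)/def2-SVP. -12.2 kcal/mol: by so much this step's barrier moves from B3LYP/def2-SVP, 19.5 kcal/mol, to B3LYP-D3(BJ)/def2-SVP, 7.3 kcal/mol. The median move among 148 steps of its class computed alike is -12.4 kcal/mol; eight of ten are found in the span from -14.7 kcal/mol to -9.6 kcal/mol: this step lies inside that span. On a next step computed alike the B3LYP/def2-SVP barrier and the class's median together estimate the barrier that B3LYP-D3(BJ)/def2-SVP would give, allowance 2.8 kcal/mol: for eight of ten or more of the counted steps the allowance was enough. Left as it stands, this step's 19.5 kcal/mol at B3LYP/def2-SVP lies 12.2 kcal/mol from its barrier at B3LYP-D3(BJ)/def2-SVP; the sum with the median is 7.1 kcal/mol, 0.2 kcal/mol the distance left: within the allowance. None of the 148 steps counted is this step.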